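In `CO[C:3](=[S:4])[O:2][c:8]1ccccc1` the carbon C3 carries three groups: a methoxy group, the doubly bonded sulfur S4 and the singly bonded oxygen O2. The phenyl ring sits on O2 through its ring carbon C8, and S4 bears nothing besides C3. The step as drawn is `CO[C:3](=[S:4])[O:2][c:8]1ccccc1>>CO[C:3]([S:4][c:8]1ccccc1)=[O:2]`. The step drawn here, read from left to right, is a 1,3 shift of an aryl group from oxygen to sulfur in O-aryl thiono compounds. Reading the two sides against each other, C8-S4 forms and C8-O2 breaks. O2-C3 rises to a double bond and C3-S4 drops to a single bond. The methoxy group stays on C3 on both sides, and the phenyl ring stays whole.

What number belongs to the saddle point between these two structures? Does it stay the same when the kind of energy, the level of theory or the medium is exchanged? Throughout, the level is ωB97M-V/def2-TZVP//B3LYP-D3(BJ)/def2-SVP in the gas phase, the energies are given in electronic energy and a barrier is counted from the reactant at its lowest located minimum, unless something else is named. On this footing the saddle point stands at a barrier of 45.5 kcal/mol above the reactant at its lowest located minimum, in electronic energy at ωB97M-V/def2-TZVP//B3LYP-D3(BJ)/def2-SVP in the gas phase.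

The first correction is the vibrational zero point, and the calculation places the same saddle point at a barrier of 43.8 kcal/mol above the reactant at its lowest located minimum, in electronic energy with zero-point energy at ωB97M-V/def2-TZVP//B3LYP-D3(BJ)/def2-SVP in the gas phase. Enthalpy is the next kind of energy. The enthalpy of activation is the difference in enthalpy between the transition state and the reactant at a stated temperature, with the vibrational, rotational and translational heat terms included. In the calculation the step costs a barrier of 43.7 kcal/mol above the reactant at its lowest located minimum, in enthalpy at ωB97M-V/def2-TZVP//B3LYP-D3(BJ)/def2-SVP in the gas phase. Free energy comes next, with a barrier of 44.8 kcal/mol above the reactant at its lowest located minimum, in free energy (harmonic, 1 atm) at ωB97M-V/def2-TZVP//B3LYP-D3(BJ)/def2-SVP in the gas phase for the step. A different treatment of the low modes gives a barrier of 44.0 kcal/mol above the reactant at its lowest located minimum, in free energy (low modes after Grimme, 1 atm) at ωB97M-V/def2-TZVP//B3LYP-D3(BJ)/def2-SVP in the gas phase. The standard state remains as the last choice in this series. For the harmonic treatment, the other standard state brings a barrier of 44.8 kcal/mol above the reactant at its lowest located minimum, in free energy (harmonic, 1 M) at ωB97M-V/def2-TZVP//B3LYP-D3(BJ)/def2-SVP in the gas phase. For the low modes, the same standard state brings a barrier of 44.0 kcal/mol above the reactant at its lowest located minimum, in free energy (low modes after Grimme, 1 M) at ωB97M-V/def2-TZVP//B3LYP-D3(BJ)/def2-SVP in the gas phase.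

The barrier in electronic energy above the reactant at its lowest located minimum in the gas phase, always with the saddle point and the minima on both sides as optimised at B3LYP-D3(BJ)/def2-SVP, comes to 44.0 kcal/mol at B3LYP-D3(BJ)/def2-SVP, 49.0 kcal/mol at M06-2X/6-31G(d), 46.0 kcal/mol at ωB97X-D/def2-TZVP and 45.5 kcal/mol at ωB97M-V/def2-TZVP. Counted against the level that produced the geometries, going from B3LYP-D3(BJ)/def2-SVP to M06-2X/6-31G(d)//B3LYP-D3(BJ)/def2-SVP, in electronic energy in the gas phase, raises the barrier, counted from the reactant at its lowest located minimum, by 5.0 kcal/mol. In that same comparison, going from B3LYP-D3(BJ)/def2-SVP to ωB97X-D/def2-TZVP//B3LYP-D3(BJ)/def2-SVP, in electronic energy in the gas phase, raises the barrier, counted from the reactant at its lowest located minimum, by 2.0 kcal/mol.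

The medium comes last, through two continuum treatments of each of two solvents. For the first solvent, going from the gas phase to a conductor-like polarizable continuum model of acetonitrile at B3LYP-D3(BJ)/def2-SVP, in electronic energy, moves the barrier, counted from the reactant at its lowest located minimum, by 0.2 kcal/mol: the two values count as about the same. With the second model of that solvent, going from the gas phase to the SMD (solvation model based on density) continuum model of acetonitrile at B3LYP-D3(BJ)/def2-SVP, in electronic energy, moves the barrier, counted from the reactant at its lowest located minimum, by 0.0 kcal/mol: the two values count as about the same. For the second solvent, going from the gas phase to a conductor-like polarizable continuum model of toluene at B3LYP-D3(BJ)/def2-SVP, in electronic energy, moves the barrier, counted from the reactant at its lowest located minimum, by 0.1 kcal/mol: the two values count as about the same. With its second model, going from the gas phase to the SMD (solvation model based on density) continuum model of toluene at B3LYP-D3(BJ)/def2-SVP, in electronic energy, moves the barrier, counted from the reactant at its lowest located minimum, by 0.1 kcal/mol: the two values count as about the same.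

Where the step leads remains to be said. The path to `COC(=O)Sc1ccccc1` closes with a reaction energy of -16.5 kcal/mol between the minima at the two ends of the path, in electronic energy at B3LYP-D3(BJ)/def2-SVP in the gas phase. Its end carries a reaction energy of -18.5 kcal/mol between the minima at the two ends of the path, in electronic energy at ωB97M-V/def2-TZVP//B3LYP-D3(BJ)/def2-SVP in the gas phase.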